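Which bonds have to be made and which broken between the labelled atoms of `CC(=O)[C@@H:6]1[CH:9]=[CH:8][CH2:7][N:5]=[N:1]1>>CC(=O)/[CH:6]=[CH:9]\[CH:8]=[CH2:7].[N:5]#[N:1]`?

The step drawn here, read from left to right, is a retro-Diels-Alder loss of dinitrogen from a 3,6-dihydropyridazine to a diene.

Two bonds break, C6-N1 and C7-N5. No two atoms that stand apart in the reactant become bonded on the product side.

What stands on each side? The left side holds one molecule, a six-membered ring of four carbons and two nitrogens. The right side holds two molecules: an open-chain diene that carries an acetyl group, and dinitrogen.

Which of the remaining bonds change as drawn? The N5-N1 double bond of the ring becomes the triple bond of dinitrogen. C6-C9 rises to a double bond. C8-C7 rises to a double bond. C9-C8 drops to a single bond.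

What sits at the two carbons that part from nitrogen? C6 carries the acetyl group and one hydrogen, and it is a stereocentre in the reactant. C7 is a methylene carbon, and it ends as the methylene end of the diene. The double bond C6-C9 is drawn with the acetyl group and C8 on the same side.

The class is one in which one molecule becomes two; both reaction energies are taken between the separate, relaxed molecules of the two sides, the reactant side's energy being taken off the product side's; everything here is at B3LYP-D3(BJ)/def2-SVP in the gas phase, the geometries and harmonic frequencies too.

This step's reaction energy is -35.2 kcal/mol in electronic energy and -38.6 kcal/mol with zero-point energy: a correction of -3.4 kcal/mol.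

Every vibration keeps some energy even at absolute zero, its zero-point energy; two molecules made from one have fewer vibrations together than the one had.

Taking every class together, over 8,144 computed steps in which one molecule becomes two, none larger than 24 non-hydrogen atoms, -3.8 kcal/mol is the median correction, and from -5.0 kcal/mol to -2.4 kcal/mol lie four in five; for any such step of a class not counted here: take 3.8 kcal/mol off its electronic reaction energy; margin 1.4 kcal/mol.

Set apart as this class, 345 counted steps show a median correction of -4.0 kcal/mol, with -4.3 kcal/mol to -3.7 kcal/mol for four in five; the step told here stands over that range.

The class's rule gives a further step's reaction energy with zero-point energy as its electronic reaction energy less 4.0 kcal/mol, give or take 0.3 kcal/mol, that range's farthest reach from its median; a margin here is on the correction alone, not on the reaction energy's own accuracy.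

The coarser rule, worked on this step, gives -39.0 kcal/mol where the calculation has -38.6 kcal/mol: 0.4 kcal/mol apart, inside the coarser rule's margin of 1.4 kcal/mol.

The class's rule on this step: -35.2 kcal/mol less 4.0 kcal/mol gives -39.2 kcal/mol, 0.6 kcal/mol from the computed -38.6 kcal/mol, outside the class's margin of 0.3 kcal/mol; here the coarser rule comes nearer.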